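`CC(C)(C)O[C:6]1=[C:4](Cl)[C:9](=[O:2])[C:3](=[O:8])[O:1]1>>CC(C)(C)O[C:6]([C:4](Cl)=[C:9]=[O:2])=[O:1].[C-:3]#[O+:8]`

`CC(C)[C:6]1=[C:4](Cl)[C:9](=[O:2])[C:3](=[O:8])[O:1]1>>CC(C)[C:6]([C:4](Cl)=[C:9]=[O:2])=[O:1].[C-:3]#[O+:8]`

As drawn, from left to right, either reaction is a loss of carbon monoxide from a furan-2,3-dione to an alpha-oxoketene.

Both reactants share a five-membered ring of four carbon atoms and one oxygen atom, and this ring carries a chlorine atom and two neighbouring carbonyl groups. Around the ring run O1, C3, C9, C4 and C6. C3 bears the carbonyl oxygen O8, C9 bears the carbonyl oxygen O2, and C4 bears the chlorine and is joined to C6 by a double bond. In both reactions two ring bonds break, O1-C3 and C3-C9, and the drawing shows no new bond between atoms that were apart. C3 departs with O8 as carbon monoxide. The ring opens into a chain: O1-C6 rises to a double bond, C4-C6 drops to a single bond, and C9-C4 rises to a double bond; in the departing carbon monoxide, C3-O8 rises to a triple bond. The one group that is changed stands on C6: the tert-butoxy member has a tert-butoxy group there, bonded through its oxygen atom, and the isopropyl member has an isopropyl group, bonded through carbon. C6 itself breaks no bond and is the ring neighbour of O1, one end of the broken O1-C3 bond. In the organic product, C6 is a carbonyl carbon attached to C4 of the ketene unit, which also holds C9 and O2. The tert-butoxy member gives a tert-butyl ester of this kind and the isopropyl member a ketone, each accompanied by carbon monoxide.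

Every barrier below is an electronic energy in the gas phase; both members' barriers are counted from the reactant at its lowest located minimum; gaps of 1.0 kcal/mol or less are left uncalled; both levels are asked on one set of geometries, optimised at B3LYP-D3(BJ)/def2-SVP. At M06-2X/def2-TZVP, the tert-butoxy member has a barrier of 21.8 kcal/mol and the isopropyl member one of 31.9 kcal/mol: the two lie 10.1 kcal/mol apart, and the tert-butoxy member has the lower barrier. For the tert-butoxy member the barrier at ωB97M-V/def2-TZVP is 20.9 kcal/mol, for the isopropyl member it is 31.0 kcal/mol, a gap of 10.1 kcal/mol with the tert-butoxy member as the lower. Between M06-2X/def2-TZVP and ωB97M-V/def2-TZVP the two barriers move by -0.9 kcal/mol (the tert-butoxy member) and -0.9 kcal/mol (the isopropyl member); the gap, the isopropyl member's barrier less the tert-butoxy member's, stays at +10.1 kcal/mol: no move, to the tenth. With 345 pairs of 238 reactions of this class counted, the median size of a barrier's move is 1.2 kcal/mol, that of a gap's move 0.2 kcal/mol; 0.6 kcal/mol or less holds for eight of ten gaps; among the 196 pairs with a called gap at M06-2X/def2-TZVP the order is the same at ωB97M-V/def2-TZVP for 186, the other way round for none and too close to call for 10; the count holds this pair too. Should a further pair of this class come up, carry the gap over from M06-2X/def2-TZVP to ωB97M-V/def2-TZVP unchanged and allow 0.6 kcal/mol, which covers eight cases of ten; against a gap's 0.2 kcal/mol, a barrier's own median move is 1.2 kcal/mol: twice as much or more; the 0.6 kcal/mol comes from the spread of the gaps' moves and holds nothing of the error of either level. Here the gap moves by 0.0 kcal/mol and so lies within the 0.6 kcal/mol that eight of ten keep; the order of the two holds, with the tert-butoxy member the lower at M06-2X/def2-TZVP as at ωB97M-V/def2-TZVP.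

How often such an estimate holds was counted on some computed cases of the class; for further cases it may hold less often.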